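`CC[C:4]#[N+:1][O-:7].C[C:5](F)=[CH2:9]`

Two bonds have to be made: C4-C9 forms and O7-C5 forms. No bond is cut outright. The partners are `CC[C:4]#[N+:1][O-:7]`, in which C4, N1 and O7 stand in a row with a positive formal charge on N1 and a negative one on O7, and `C[C:5](F)=[CH2:9]`, in which C5 carries a methyl group and a fluorine while C9 is a methylene end. The drawn structures show what goes with the two new bonds. C4-N1 drops to a double bond. C9-C5 drops to a single bond. What comes out is `CC[C:4]1=[N:1][O:7][C@:5](C)(F)[CH2:9]1`, a five-membered ring as drawn, with the fluorine and the methyl group on the carbon next to the ring oxygen.

At the saddle point the reacting atoms form a ring of five atoms. That structure, and the minima on both sides of it, were optimised at B3LYP-D3(BJ)/def2-SVP in the gas phase; every other level named below is a single point on those geometries.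

What has to be known next? How high is the barrier, and how does the answer depend on who is asked? A convention has to come before any figure: energies are given in electronic energy at B3LYP-D3(BJ)/def2-SVP in the gas phase, unless something else is named, and a barrier is counted from the separated molecules.

With the geometry's own level as the start, the calculation gives a barrier of 10.2 kcal/mol in electronic energy above the separated molecules at B3LYP-D3(BJ)/def2-SVP in the gas phase. Is that the number a careful reader may quote as the barrier of this step? The same structures, put to a second level, return a barrier of 13.7 kcal/mol in electronic energy above the separated molecules at M06-2X/6-31G(d)//B3LYP-D3(BJ)/def2-SVP in the gas phase. A third level has a barrier of 16.7 kcal/mol in electronic energy above the separated molecules at ωB97X-D/def2-TZVP//B3LYP-D3(BJ)/def2-SVP in the gas phase.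

And what does the closed ring give back? At the geometry's own level the step has a -50.4 kcal/mol reaction energy in electronic energy between the separate, relaxed molecules of the two sides at B3LYP-D3(BJ)/def2-SVP in the gas phase. The second level yields a -60.3 kcal/mol reaction energy in electronic energy between the separate, relaxed molecules of the two sides at M06-2X/6-31G(d)//B3LYP-D3(BJ)/def2-SVP in the gas phase. The third comes to a -51.9 kcal/mol reaction energy in electronic energy between the separate, relaxed molecules of the two sides at ωB97X-D/def2-TZVP//B3LYP-D3(BJ)/def2-SVP in the gas phase.

What remains to be asked is the distance of each single-point barrier from the one at the geometry's own level. For the second level, going from B3LYP-D3(BJ)/def2-SVP to M06-2X/6-31G(d)//B3LYP-D3(BJ)/def2-SVP, in electronic energy in the gas phase, raises the barrier, counted from the separated molecules, by 3.5 kcal/mol. For the third, going from B3LYP-D3(BJ)/def2-SVP to ωB97X-D/def2-TZVP//B3LYP-D3(BJ)/def2-SVP, in electronic energy in the gas phase, raises the barrier, counted from the separated molecules, by 6.4 kcal/mol.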